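How far have the two new bonds come at the transition state of this ring closure, and what does it cost to reach that point?

The step as drawn is `c1csc([C:5]#[N+:8][O-:4])c1.OC[C:1]#[CH:3]>>OC[c:1]1[c:5](-c2cccs2)[n:8][o:4][cH:3]1`. The step drawn here, read from left to right, is a 1,3-dipolar cycloaddition of a nitrile oxide to an alkyne. Partner A is `[O-:4][N+:8]#[C:5]c1cccs1`, which bears O4, C5 and N8, and partner B is `[CH:3]#[C:1]CO`, which bears C1 and C3.

Two bonds form: C5-C1 and O4-C3. In partner A, C5 carries a five-membered ring that holds sulfur and is triply bonded to N8, which bears a positive formal charge and is joined to the negatively charged O4. In partner B, C1 carries the hydroxymethyl group and is triply bonded to C3, which carries one hydrogen. The new ring holds C1, C3, O4, N8 and C5, five atoms in all. The sulfur ring stays outside it on C5, and the hydroxymethyl group stays outside it on C1, the neighbouring ring atom. Which of the two new bonds has come further at the transition state? Do electrons pass from one partner to the other? Which partner pays for the bending? How high is the climb, and where does the step end?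

At the saddle point, the reacting atoms form a ring of five atoms, and the calculation finds a single imaginary frequency of 415i cm-1. The optimised structure has 2.25 Å for C5-C1 and 2.26 Å for O4-C3 at the transition state. The product carries C5-C1 measuring 1.44 Å at the product end of the path and O4-C3 measuring 1.34 Å.

Bond orders are Wiberg bond orders in the IAO basis and charges are IAO charges, at B3LYP-D3(BJ)/def2-SVP. The bond order of C5-C1 at the transition state, 0.25, and that of O4-C3, 0.22, are about the same. On average the two forming bonds stand at 20% of their change in bond order at the transition state, and C5-C1 and O4-C3 are about equally far along at the transition state. Inside the partners, the computed structure has a bond order of 2.59 for C1-C3 at the transition state, a bond order of 2.05 for C5-N8 and a bond order of 1.42 for N8-O4. This is an early transition state, and the path has a single stage.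

On the passage of electrons, the gap from the HOMO of partner B to the LUMO of partner A at B3LYP-D3(BJ)/def2-SVP, 5.7 eV, is smaller than the gap from the HOMO of partner A to the LUMO of partner B at B3LYP-D3(BJ)/def2-SVP, 6.7 eV. At the saddle point, the calculation places a net charge of 0.00 e on partner A at the transition state and a net charge of 0.00 e on partner B at the transition state.

Energies come next. What follows is free energy (harmonic, 1 atm) at ωB97M-V/def2-TZVP on geometries from B3LYP-D3(BJ)/def2-SVP in the gas phase, with each barrier counted from the complex of the two partners, wherever nothing else is named. Now the bending of each partner into its shape: the electronic distortion energy of partner A at B3LYP-D3(BJ)/def2-SVP in the gas phase, 17.6 kcal/mol, is larger than that of partner B, 5.9 kcal/mol. The 17.6 kcal/mol of electronic energy to distort partner A, the 5.9 kcal/mol of electronic energy to distort partner B and the electronic interaction energy of -13.9 kcal/mol between them add up to the barrier of 9.6 kcal/mol in electronic energy above the separated molecules at B3LYP-D3(BJ)/def2-SVP in the gas phase.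

For the climb from the complex, the calculation gives a 21.1 kcal/mol barrier above the complex of the two partners, in free energy (harmonic, 1 atm) at ωB97M-V/def2-TZVP//B3LYP-D3(BJ)/def2-SVP in the gas phase. The step ends in the product, with a reaction energy that comes to -71.0 kcal/mol between the minima at the two ends of the path, in free energy (harmonic, 1 atm) at ωB97M-V/def2-TZVP//B3LYP-D3(BJ)/def2-SVP in the gas phase.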